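On the left of `CC(C)(C)O/[C:8]([C:3](C)=[O:1])=[C:5](\C)[CH3:9]>>CC(C)(C)O/[C:8](=[C:3](\C)[OH:1])[C:5](C)=[CH2:9]`, C8 carries a tert-butoxy group through its oxygen and an acetyl group through C3, and C3 bears a methyl group and the carbonyl oxygen O1. C5, the other carbon of the double bond C5-C8, carries two methyl groups, and C9 is one of them. The step drawn here, read from left to right, is a [1,5] sigmatropic shift of hydrogen from a methyl group, cis to the carbonyl group, to the oxygen of an enone or enal, giving a dienol. The reactant is an enone with C3 as its ketone carbon. The product is a dienol, with the C5-C8 bond standing between two carbon-carbon double bonds. H9 is bonded to C9 on the left of the drawing and to O1 on the right. The H9-C9 bond breaks and the H9-O1 bond forms. C9-C5 rises to a double bond, and C9 becomes a methylene end with two hydrogens. C8-C3 rises to a double bond. C5-C8 drops to a single bond, and C3-O1 drops to a single bond. In the product, C3 holds a methyl group and the hydroxyl group of O1, and C5 holds one methyl group. The barriers told here are electronic energies, all at B3LYP-D3(BJ)/def2-SVP; each barrier stands above the reactant at its lowest located minimum; no structure was relaxed in a solvent model: each such model acts on the gas-phase geometries as they are. In the gas phase this step's barrier is 26.4 kcal/mol; in a conductor-like polarizable continuum model of acetonitrile it is 27.6 kcal/mol: a change of +1.2 kcal/mol. With 169 steps of this class counted, the shift of the barrier has +1.1 kcal/mol as its median and +0.7 kcal/mol to +1.5 kcal/mol as the span of eight in ten; this step, itself counted, lies within that span. With a further step of the class in view, the class's rule gives that step's barrier in the conductor-like model of acetonitrile as the one in the gas phase plus 1.1 kcal/mol, the margin being 0.4 kcal/mol, the span's greatest distance from the median; the margin takes up the spread of the shift: how near a continuum model comes to a real solvent is another matter. On the present step 26.4 kcal/mol plus 1.1 kcal/mol comes out at 27.5 kcal/mol; computed in the conductor-like model of acetonitrile, the barrier is 27.6 kcal/mol; the two lie 0.1 kcal/mol apart, inside the margin; the barrier in the gas phase, left as it is, lies 1.2 kcal/mol from the value computed in the conductor-like model of acetonitrile.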